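The bonds to be made and broken are named by the labels of the drawn reaction, `C[C:2](=[O:9])[N-:6][N+:8]#[C:7]c1ccccn1>>C[c:2]1[o:9][c:7](-c2ccccn2)[n:8][n:6]1`. The step drawn here, read from left to right, is a ring closure of an N-acyl nitrile imine to a 1,3,4-oxadiazole. C7-O9 is the one new bond, and no bond breaks outright. The reactant is an open chain: C2 carries a methyl group, is double-bonded to O9 and is single-bonded to N6; N6 bears a formal negative charge and is joined to N8, which bears a formal positive charge and is triple-bonded to C7. C7 in turn carries a pyridine ring, attached through the ring carbon next to the pyridine nitrogen. The new bond joins the carbonyl oxygen O9 to C7, the carbon at the other end of the chain, and C2, O9, C7, N8 and N6 make up a five-membered ring in the product, which bears no formal charge. In the drawing of that ring, C2-O9 drops to a single bond, N6-C2 rises to a double bond, and C7-N8 is drawn double where the reactant has it triple. The level is B3LYP-D3(BJ)/def2-SVP throughout, and the kind of energy is electronic; each barrier stands above the reactant at its lowest located minimum; nothing was optimised in a solvent model: the gas-phase geometries are kept, and the energy in such a model is computed on them as they are. This step's barrier stands at 6.4 kcal/mol in the gas phase and at 7.1 kcal/mol in a conductor-like polarizable continuum model of toluene, and the shift is +0.7 kcal/mol. Looking at all 134 counted steps of this class, the median of the shifts is +0.8 kcal/mol, and +0.3 kcal/mol to +1.0 kcal/mol is the span of eight in ten; this step belongs to those counted and lies within that span. As for a further step of this class, its barrier in the gas phase plus 0.8 kcal/mol stands for the one in the conductor-like model of toluene, in most cases within 0.5 kcal/mol, the span's greatest distance from the median; the margin is on the shift alone, not on how true the continuum model is; more than half of the median shift is margin here (0.5 kcal/mol of 0.8 kcal/mol): the direction carries to a further step, the size much less so. This step's barrier by the rule is 6.4 kcal/mol plus 0.8 kcal/mol, which is 7.2 kcal/mol; the calculation in the conductor-like model of toluene gives 7.1 kcal/mol; the gap, 0.1 kcal/mol, lies inside the margin; had nothing been added, 0.7 kcal/mol would lie between the two.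

How often such an estimate holds was counted on some computed cases of the class; for further cases it may hold less often.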